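Let us start with what the drawing shows us. In `C/[C:5](O)=[C:7](/C)[C@H:6](N)[OH:1]` the carbon C6 carries a hydrogen, an amino group and the hydroxyl oxygen O1, and it is joined to C7. C7 bears a methyl group and is drawn with a double bond to C5. C5 in turn holds a methyl group and a hydroxyl group of its own. Now we look at the other side, `C[C:5](O)([OH:1])/[C:7](C)=[CH:6]/N`. There O1 sits on C5, beside the hydroxyl group that was already there, and C6 keeps only its hydrogen and its amino group.

So we can write down what has to change. C5-O1 forms and C6-O1 breaks. C5-C7 drops to a single bond, and C6-C7 rises to a double bond. The hydroxyl group moves as a whole from one end of the three-carbon unit to the other end. At the saddle point the reacting atoms O1, C5, C7 and C6 form a ring of four atoms.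

How high is the barrier for such a shift of a hydroxyl group? How much does the number depend on the level that we name with it? We need a convention for the energies at this point: unless something else is named, an energy here is an electronic energy at B3LYP-D3(BJ)/def2-SVP in the gas phase, and a barrier is counted from the minimum at the reactant end of the path. The geometries of the saddle point and of both minima come from that level, and every other level is a single point on those geometries.

For the climb itself the calculation gives a barrier in electronic energy above the minimum at the reactant end of the path at B3LYP-D3(BJ)/def2-SVP in the gas phase that comes to 48.0 kcal/mol. Across the whole step we find a reaction energy of -9.2 kcal/mol in electronic energy between the minima at the two ends of the path at B3LYP-D3(BJ)/def2-SVP in the gas phase.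

Now we go through the other levels, one name at a time. We begin with the same level stripped of its dispersion term, which yields a barrier in electronic energy above the minimum at the reactant end of the path at B3LYP/def2-SVP//B3LYP-D3(BJ)/def2-SVP in the gas phase that comes to 48.9 kcal/mol. Set against the geometry's own level, in electronic energy in the gas phase, the change from B3LYP-D3(BJ)/def2-SVP to B3LYP/def2-SVP//B3LYP-D3(BJ)/def2-SVP moves the barrier, counted from the minimum at the reactant end of the path, by 1.0 kcal/mol, which counts as about the same. The next level on our board returns a barrier in electronic energy above the minimum at the reactant end of the path at M06-2X/def2-TZVP//B3LYP-D3(BJ)/def2-SVP in the gas phase that comes to 51.2 kcal/mol, and in electronic energy in the gas phase, the change from B3LYP-D3(BJ)/def2-SVP to M06-2X/def2-TZVP//B3LYP-D3(BJ)/def2-SVP raises the barrier, counted from the minimum at the reactant end of the path, by 3.3 kcal/mol. For the step as a whole it has a reaction energy of -9.3 kcal/mol in electronic energy between the minima at the two ends of the path at M06-2X/def2-TZVP//B3LYP-D3(BJ)/def2-SVP in the gas phase. The remaining level comes out with a barrier in electronic energy above the minimum at the reactant end of the path at ωB97M-V/def2-TZVP//B3LYP-D3(BJ)/def2-SVP in the gas phase that comes to 47.6 kcal/mol. As for its shift, in electronic energy in the gas phase, the change from B3LYP-D3(BJ)/def2-SVP to ωB97M-V/def2-TZVP//B3LYP-D3(BJ)/def2-SVP moves the barrier, counted from the minimum at the reactant end of the path, by 0.4 kcal/mol, which counts as about the same.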